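`COC(=O)C[N:6]=[N+:9]=[N-:1].O=[N+]([O-])c1ccc([N:4]=[C:3]=O)cc1`

Two bonds have to be made, N6-C3 and N1-N4, and I write the step down to see them: `COC(=O)C[N:6]=[N+:9]=[N-:1].O=[N+]([O-])c1ccc([N:4]=[C:3]=O)cc1>>COC(=O)C[n:6]1[n:9][n:1][n:4](-c2ccc([N+](=O)[O-])cc2)[c:3]1=O`. Nothing drawn breaks outright. C3-N4 drops to a single bond, and so does N6-N9.

The step drawn here, read from left to right, is a 1,3-dipolar cycloaddition of an organic azide to an isocyanate.

I fix the atoms. N6 is the azide nitrogen that carries the methylene group next to the ester. N9 is the middle nitrogen. N1 is the terminal one. On the other molecule, N4 carries the nitrophenyl ring, and C3 is the carbon that also holds the oxygen. N6 joins C3 and N1 joins N4. That closes a ring of five atoms in the product: N6, N9, N1, N4 and C3, with the oxygen left on C3 as a carbonyl group. At the saddle point, the reacting atoms form a ring of five atoms as well.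

The saddle point and the minima on both sides were optimised at B3LYP-D3(BJ)/def2-SVP. I keep those geometries. Every other level is a single point on them. Three questions are open. How high is the barrier at the geometry's own level? What do the other two levels give for this saddle point? How far does each one sit from the first number?

I need a convention now: what follows is electronic energy at B3LYP-D3(BJ)/def2-SVP in the gas phase, with each barrier counted from the separated molecules, wherever nothing else is named. For this step the calculation finds a 13.9 kcal/mol barrier above the separated molecules, in electronic energy at B3LYP-D3(BJ)/def2-SVP in the gas phase. I move to the single points. The first one yields a 19.8 kcal/mol barrier above the separated molecules, in electronic energy at B3LYP/def2-SVP//B3LYP-D3(BJ)/def2-SVP in the gas phase. The second one yields a 15.5 kcal/mol barrier above the separated molecules, in electronic energy at M06-2X/6-31G(d)//B3LYP-D3(BJ)/def2-SVP in the gas phase.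

Now the two ends of the path. Where does the product lie against the separated molecules? I write down a reaction energy of -30.7 kcal/mol between the separate, relaxed molecules of the two sides, in electronic energy at B3LYP-D3(BJ)/def2-SVP in the gas phase. The first single point brings a reaction energy of -24.2 kcal/mol between the separate, relaxed molecules of the two sides, in electronic energy at B3LYP/def2-SVP//B3LYP-D3(BJ)/def2-SVP in the gas phase. The second one brings a reaction energy of -35.6 kcal/mol between the separate, relaxed molecules of the two sides, in electronic energy at M06-2X/6-31G(d)//B3LYP-D3(BJ)/def2-SVP in the gas phase.

I return to the barriers and take the levels in the same order. For the first single point, with B3LYP-D3(BJ)/def2-SVP as the reference, B3LYP/def2-SVP//B3LYP-D3(BJ)/def2-SVP gives a barrier, counted from the separated molecules, that is 5.9 kcal/mol higher, in electronic energy in the gas phase. For the second one, with B3LYP-D3(BJ)/def2-SVP as the reference, M06-2X/6-31G(d)//B3LYP-D3(BJ)/def2-SVP gives a barrier, counted from the separated molecules, that is 1.6 kcal/mol higher, in electronic energy in the gas phase.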